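`CC(C)(C)[C@@H:4]1[CH:7]=[CH:8][CH2:6][C:5](=O)[O:2]1>>CC(C)(C)/[CH:4]=[CH:7]\[CH:8]=[CH2:6].O=[C:5]=[O:2]`

`O=[C:5]1[CH2:6][CH:8]=[CH:7][C@H:4](c2ccc(C(F)(F)F)cc2)[O:2]1>>O=[C:5]=[O:2].FC(F)(F)c1ccc(/[CH:4]=[CH:7]\[CH:8]=[CH2:6])cc1`

One class holds both reactions shown: taken from left to right as drawn, either one is a retro-hetero-Diels-Alder loss of carbon dioxide from a 3,6-dihydro-2-pyranone to a diene.

Common to the tert-butyl member and the 4-(trifluoromethyl)phenyl member: the labelled atoms and every bond change between them, so one account covers both. Left-hand side, each member: a single molecule built on a six-membered dihydropyranone ring. Its ring atoms in order are C4, C7, C8, C6, C5 and O2, with O2 closing back onto C4. A double bond joins C7 and C8, and C5 carries a carbonyl oxygen. Right-hand side, each member: two separate molecules. One is carbon dioxide, holding C5 and O2; the other is an open-chain diene running C4, C7, C8, C6, with C6 as its methylene end.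

Gone on the right: C6-C5 and C4-O2 both break, which opens the ring. C8-C7 drops to a single bond. New on the right: C6-C8 and C7-C4 each rise to a double bond, and O2-C5 rises to a double bond as well.

The one changed group is the substituent on C4: tert-butyl in one member, 4-(trifluoromethyl)phenyl in the other. On the left-hand side it sits directly on C4, a reacting atom and the ring's stereocentre, bonded there to O2 and C7. On the right-hand side it is still on C4, now a diene end carbon, opposite C6, and it stays with the diene. In the 4-(trifluoromethyl)phenyl member, an aromatic ring carbon is what touches C4, and the trifluoromethyl group stands para to that carbon.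

Reaction energies are ranked with their signs, the more negative being the lower, and not ranked at 1.0 kcal/mol or less apart; the reaction energies compared are electronic ones, for the gas phase; one definition serves both members: right-hand side less left-hand side, taken between the separate, relaxed molecules of the two sides; the four numbers rest on the structures optimised at B3LYP-D3(BJ)/def2-SVP. The tert-butyl member's reaction energy at M06-2X/def2-TZVP amounts to 7.9 kcal/mol, the 4-(trifluoromethyl)phenyl member's to -0.8 kcal/mol, so that the 4-(trifluoromethyl)phenyl member lies 8.7 kcal/mol lower. Taken at ωB97M-V/def2-TZVP, the reaction energy is 8.1 kcal/mol in the tert-butyl member's case and 0.4 kcal/mol in the 4-(trifluoromethyl)phenyl member's: a difference of 7.7 kcal/mol, and the 4-(trifluoromethyl)phenyl member lies lower. On paper, the 4-(trifluoromethyl)phenyl member's reaction forwards and the tert-butyl member's backwards add up to an exchange, whose energy is the 4-(trifluoromethyl)phenyl member's reaction energy less the tert-butyl member's. Putting ωB97M-V/def2-TZVP in place of M06-2X/def2-TZVP shifts the tert-butyl member's reaction energy by +0.2 kcal/mol and the 4-(trifluoromethyl)phenyl member's by +1.2 kcal/mol; with its sign, the difference is -8.7 kcal/mol before and -7.7 kcal/mol after the change, 1.0 kcal/mol apart. For 387 pairs from 306 reactions of the class, signs aside, the median is 0.3 kcal/mol for a reaction energy's shift and 0.3 kcal/mol for a difference's change, and 0.6 kcal/mol bounds the change in eight pairs out of ten; a lower member is named at M06-2X/def2-TZVP in 272 pairs; at ωB97M-V/def2-TZVP that member stays lower in 255, gives way in none, and the call is too close in 17; that count includes this pair. For one more pair from the class, take the difference as it stands at M06-2X/def2-TZVP and use that value at ωB97M-V/def2-TZVP: eight pairs out of ten stay within 0.6 kcal/mol; of the 272 ranked pairs the ranking survives in 255; in this class one reaction energy alone shifts no more than a difference changes: 0.3 kcal/mol against 0.3 kcal/mol in the median; what is measured is the change of level, not the error of either level. This pair's own difference changes by 1.0 kcal/mol between the two settings, outside the rule's 0.6 kcal/mol; at M06-2X/def2-TZVP as at ωB97M-V/def2-TZVP, the lower reaction energy belongs to the 4-(trifluoromethyl)phenyl member.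

How often such an estimate holds was counted on some computed cases of the class; for further cases it may hold less often.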